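Look at which groups sit on and next to the reacting atoms in `CC[S@@:8](=O)[O:7][CH2:3][C:6]#[C:5]c1ccccc1F>>CC[S:8](=O)(=[O:7])[C:5](c1ccccc1F)=[C:6]=[CH2:3]`.

As drawn, from left to right, this step is a [2,3] rearrangement of a propargyl sulfinate to an allenyl sulfone.

What is attached to sulfur S8 in the reactant? An ethyl group, a doubly bonded oxygen that carries no label, and O7, which links S8 by a single bond to the methylene carbon C3. You see S8 drawn there with a defined configuration. C3 is attached to C6, and C6 is joined by a triple bond to C5. C5 carries a phenyl ring with a fluorine on the ring carbon next to the point of attachment.

Which bonds change? C5-S8 forms and C3-O7 breaks. In the same step O7-S8 rises to a double bond and C6-C3 rises to a double bond, while C5-C6, triple in the reactant, is double in the product. And what do you find at these atoms in the product? S8 bears two doubly bonded oxygens and C5 beside its ethyl group, with no configuration marked. C5 holds S8 and the fluorinated phenyl ring, C6 stands between two double bonds, and C3 is a terminal methylene carbon. At the saddle point the reacting atoms S8, O7, C3, C6 and C5 form a ring of five atoms.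

The barriers told here are electronic energies, all at B3LYP-D3(BJ)/def2-SVP; nothing was optimised in a solvent model: the gas-phase geometries are kept, and the energy in such a model is computed on them as they are; as its zero a barrier has the reactant at its lowest located minimum. For this step a barrier of 33.0 kcal/mol in the gas phase stands beside one of 31.9 kcal/mol in a conductor-like polarizable continuum model of acetonitrile, and the shift is -1.1 kcal/mol. Taking the 85 counted steps of the class together, the barrier shifts by a median of -1.9 kcal/mol, in eight of ten steps by -3.0 kcal/mol to -1.3 kcal/mol; this step does not belong to those counted and lies above that span. With a further step of the class in view, the class's rule gives that step's barrier in the conductor-like model of acetonitrile as the one in the gas phase less 1.9 kcal/mol, the margin being 1.1 kcal/mol, the span's greatest distance from the median; the margin speaks of the shift alone and leaves open whether the continuum model is right; more than half of the median shift is margin here (1.1 kcal/mol of 1.9 kcal/mol): the direction carries to a further step, the size much less so. With this step's own numbers the rule reads 33.0 kcal/mol less 1.9 kcal/mol, or 31.1 kcal/mol; in the conductor-like model of acetonitrile the calculation finds 31.9 kcal/mol, a distance of 0.8 kcal/mol, inside the margin; had nothing been taken off, 1.1 kcal/mol would lie between the two; a step past the span's end nearer the median may still be inside the margin, which goes by the longer side. A basis as small as def2-SVP describes oxidised sulfur poorly. This step's gas-phase barrier is better taken from ωB97M-V/def2-TZVP, which on the same geometries gives 26.1 kcal/mol.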